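What happens, bond by bond, when `O=[C:2]=[CH2:3].C=C=N[CH:4]=C>>C=C=N[C:4](=C)[C:2](=O)[CH3:3]` runs, and how high is the climb?

Let us start with what the drawing shows. C2 is the central carbon of the ketene, with the oxygen on one side and the methylene end C3 on the other. C4 is a vinyl carbon: it carries H4, a terminal methylene group and the nitrogen of the ketenimine unit. Now compare the two sides of the arrow. Two bonds form, C2-C4 and C3-H4, and C4-H4 breaks. C3-C2 drops to a single bond, and C2 and C3 end up as an acetyl group on C4. At the transition state the reacting atoms C2, C3, H4 and C4 form a ring of four atoms.

What would one predict from the structures alone? The forecaster reasoned that the nitrogen would push electron density onto C4 (a mistake, since its donation enriches the terminal vinyl carbon instead) and that C2 would be a strong electrophile. Building on that mistake, it expected C4 to reach C2 and give a zwitterion-like arrangement, with an iminium-type nitrogen and an enolate-type ketene fragment, though the vinyl group could give such an iminium only by attacking through its terminal carbon. H4 would then migrate to C3. The forecaster pictured a single barrier over a path in two stages: C2-C4 bond making, then the hydrogen shift. Within that shift, C4-H4 should loosen before C3-H4 gains much bonding character. The transition state should be late, with C2-C4 nearly made and the hydrogen in flight. The forecaster expected the hydrogen shift to be costly, but it reasoned that the supposed help from the nitrogen would keep the barrier from being extreme.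

Now let us walk the path. For the energies, barriers are counted from the complex of the two partners; unless something else is named they are given in electronic energy, in the gas phase, at B3LYP-D3(BJ)/def2-SVP. For the bonds, bond orders are Wiberg bond orders in the IAO basis. The atoms to look at are C2, C3, C4 and H4. 26% into the stretch of the path in which the bonds change, the electronic energy at B3LYP-D3(BJ)/def2-SVP in the gas phase stands at 33.6 kcal/mol above the complex of the two partners; C3-H4 is 1.98 Å long (bond order 0.02), C2-C4 is 2.06 Å long (0.20), C4-H4 is 1.09 Å long (0.80).

Where does the transition state lie? The transition state lies at 61% of the stretch of the path in which the bonds change. On its position, the blind forecast that the transition state would be late does not hold: judged by how far the bond changes have come, the transition state is central. The calculation gives a 55.1 kcal/mol barrier in electronic energy above the complex of the two partners at B3LYP-D3(BJ)/def2-SVP in the gas phase. The same structure has a 59.9 kcal/mol barrier in electronic energy above the complex of the two partners at ωB97M-V/def2-TZVP//B3LYP-D3(BJ)/def2-SVP in the gas phase. The blind forecast of 32.0 kcal/mol for the barrier in electronic energy above the complex of the two partners at B3LYP-D3(BJ)/def2-SVP in the gas phase was 23.1 kcal/mol too low.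

How far along is each bond at the transition state? C2-C4 and C4-H4 are about equally far along at the transition state, and at the transition state, C4-H4 is further along than C3-H4. As for the two bonds to H4, the blind forecast that C4-H4 would change before C3-H4 along the path has the numbers leaning its way: they put C4-H4 ahead, though not by enough on every measure for a firm call. The forecast that the path would run in two stages does not hold: the path has a single stage.

On the descent, the atoms to watch are again C3, C4 and H4. 95% into the stretch of the path in which the bonds change, the electronic energy at B3LYP-D3(BJ)/def2-SVP in the gas phase stands at 7.8 kcal/mol below the complex of the two partners; C3-H4 is 1.11 Å long (bond order 0.89), C2-C4 is 1.66 Å long (0.86), C4-H4 is 2.28 Å long (0.00). At 95% of that stretch the path is not yet at its end: the energy there lies 21.2 kcal/mol above the minimum at the product end of the path. The step as a whole comes with a reaction energy of -29.0 kcal/mol in electronic energy between the minima at the two ends of the path at B3LYP-D3(BJ)/def2-SVP in the gas phase.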